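Which bonds have to be made and which broken, by atom label, in `COC(=O)c1ccc([CH2:4][S:7][S@@:5](C)=[O:6])cc1>>COC(=O)c1ccc([CH:4]=[S:7])cc1.C[S:5][OH:6]`?

The step drawn here, read from left to right, is a syn elimination of a thiosulfinate over five centres, giving a thiocarbonyl compound and a sulfenic acid. H4-O6 forms, while H4-C4 and S7-S5 break.

What is the starting molecule? It is a benzene ring with a methyl ester group on one carbon and, on the carbon opposite, the methylene carbon C4. C4 carries two hydrogens, H4 among them, and the sulfur S7. S7 is bonded to the second sulfur, S5. S5 carries a methyl group and the oxygen O6, joined to it by a drawn double bond, and the drawing defines the configuration at S5.

Where does each atom end up? H4 passes from C4 to O6. Breaking S7-S5 parts the molecule into two. In the fragment with the benzene ring, C4 carries one hydrogen and C4-S7 rises to a double bond, which makes this product a thioaldehyde with the methyl ester group on the opposite ring carbon. In the other fragment, S5-O6 drops to a single bond. That fragment is the sulfenic acid, with the methyl group on S5, S5 bonded to O6, and O6 bonded to the former H4. S5 carries two groups there, and the drawing defines no configuration at it.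

What do the reacting atoms make at the saddle point? C4, S7, S5, O6 and H4 form a ring of five atoms.

The level is B3LYP-D3(BJ)/def2-SVP throughout, and the kind of energy is electronic; the geometries are those optimised in the gas phase, and a solvent model enters by single-point energies on them; a barrier is counted from the reactant at its lowest located minimum.

This step has a barrier of 14.9 kcal/mol in a conductor-like polarizable continuum model of acetonitrile and one of 14.3 kcal/mol in the SMD (solvation model based on density) continuum model of acetonitrile; that makes a shift of -0.6 kcal/mol.

With 89 steps of this class counted, the same change of model shifts the barrier by -0.5 kcal/mol in the median, and by -0.7 kcal/mol to -0.3 kcal/mol in eight of ten; this step is one of the counted; it lies within that span.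

If a further step of this class is in question, take 0.5 kcal/mol off its barrier in the conductor-like model of acetonitrile to estimate the one in the SMD model of acetonitrile; the margin that goes with the estimate is 0.2 kcal/mol, the farthest that the span runs from its median; the margin takes up the spread of the shift: how near a continuum model comes to a real solvent is another matter.

For the step at hand, 14.9 kcal/mol less 0.5 kcal/mol gives 14.4 kcal/mol; the calculation in the SMD model of acetonitrile gives 14.3 kcal/mol, so that 0.1 kcal/mol lies between the two, inside the margin; had nothing been taken off, 0.6 kcal/mol would lie between the two. The def2-SVP basis is too small for the bonds of oxidised sulfur. On the same geometries the more reliable ωB97M-V/def2-TZVP puts this step's gas-phase barrier 10.5 kcal/mol higher than B3LYP-D3(BJ)/def2-SVP does.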